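How far does the barrier of this step differ from one level of theory to the next, when every level uses the structures optimised at a single level?

The step as drawn is `C1COC([C:3]#[N+:1][S-:5])O1.CC(C)(C)[C:9]#[CH:8]>>CC(C)(C)[c:9]1[c:3](C2OCCO2)[n:1][s:5][cH:8]1`. In `[S-:5][N+:1]#[C:3]C1OCCO1`, C3 carries a five-membered ring with two oxygen atoms, attached through the ring carbon that stands between those oxygens. C3 is triply bonded to N1, which has a formal positive charge, and N1 is bonded to S5, which has a formal negative charge. In `[CH:8]#[C:9]C(C)(C)C`, C9 carries a tert-butyl group, C8 carries one hydrogen, and a triple bond joins the two carbons. Two bonds form: C3-C9 and S5-C8. They close a five-membered ring of C3, N1, S5, C8 and C9, in which the tert-butyl group on C9 and the oxygen-bearing ring on C3 stand on neighbouring atoms. The step drawn here, read from left to right, is a 1,3-dipolar cycloaddition of a nitrile sulfide to an alkyne.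

The saddle point and the minima on both sides were optimised at B3LYP-D3(BJ)/def2-SVP in the gas phase. The levels B3LYP/6-31G(d), B3LYP-D3(BJ)/def2-TZVP and M06-2X/def2-TZVP are single points on those structures. What does going from the level of the optimisation to each of these three do to the barrier, and what barrier stands at each level? What follows is electronic energy at B3LYP-D3(BJ)/def2-SVP in the gas phase wherever nothing else is named, with each barrier counted from the separated molecules.

Begin with the shifts, taking the levels in turn. In electronic energy in the gas phase, the change from B3LYP-D3(BJ)/def2-SVP to B3LYP/6-31G(d)//B3LYP-D3(BJ)/def2-SVP raises the barrier, counted from the separated molecules, by 9.3 kcal/mol. Keeping the functional of the optimisation and changing the basis set, in electronic energy in the gas phase, the change from B3LYP-D3(BJ)/def2-SVP to B3LYP-D3(BJ)/def2-TZVP//B3LYP-D3(BJ)/def2-SVP raises the barrier, counted from the separated molecules, by 3.0 kcal/mol. With the basis set of that last level and a different functional, in electronic energy in the gas phase, the change from B3LYP-D3(BJ)/def2-SVP to M06-2X/def2-TZVP//B3LYP-D3(BJ)/def2-SVP raises the barrier, counted from the separated molecules, by 7.0 kcal/mol.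

And the barriers themselves? The barrier in electronic energy above the separated molecules in the gas phase, always with the saddle point and the minima on both sides as optimised at B3LYP-D3(BJ)/def2-SVP, comes to 8.3 kcal/mol at B3LYP-D3(BJ)/def2-SVP, 17.6 kcal/mol at B3LYP/6-31G(d), 11.3 kcal/mol at B3LYP-D3(BJ)/def2-TZVP and 15.3 kcal/mol at M06-2X/def2-TZVP.

Now the reaction energies, taken in the same order of levels. The calculation gives a reaction energy in electronic energy between the separate, relaxed molecules of the two sides at B3LYP-D3(BJ)/def2-SVP in the gas phase that comes to -82.1 kcal/mol. Then comes a reaction energy in electronic energy between the separate, relaxed molecules of the two sides at B3LYP/6-31G(d)//B3LYP-D3(BJ)/def2-SVP in the gas phase that comes to -71.6 kcal/mol. Next stands a reaction energy in electronic energy between the separate, relaxed molecules of the two sides at B3LYP-D3(BJ)/def2-TZVP//B3LYP-D3(BJ)/def2-SVP in the gas phase that comes to -77.9 kcal/mol. The remaining level yields a reaction energy in electronic energy between the separate, relaxed molecules of the two sides at M06-2X/def2-TZVP//B3LYP-D3(BJ)/def2-SVP in the gas phase that comes to -80.9 kcal/mol.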